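Question: how high is the barrier when `CC(=O)[CH:1]=[N+:2]=[N-:9]` adds to `[CH2:6]=[C:3](C)COC` to give `COC[C@@]1(C)C[C@H](C(C)=O)N=N1`, how long are the two new bonds at the saddle point, and where on the way does that saddle point lie?

A forecaster who is handed this question sees the drawn structures, the list of bonds that change, and the method that will be used. It sees no geometry, no energy and no bond order. What the drawings say is plain enough. To fix the names, partner A is `CC(=O)[CH:1]=[N+:2]=[N-:9]`, which bears C1, N2 and N9, and partner B is `[CH2:6]=[C:3](C)COC`, which bears C3 and C6. In partner A the carbon C1 carries the acetyl group and is joined to N2, which is joined to the end nitrogen N9. In partner B the methylene end C6 is doubly bonded to C3, and C3 carries a methyl group and the methoxymethyl group. In the product C1-C6 is a new bond and N9-C3 is a new bond. The ring of the product has five members, with a nitrogen-nitrogen double bond inside it. C3 ends up with four non-hydrogen neighbours.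

From these drawings the forecaster reasoned toward three things. The forecaster thought that both new bonds would close in one transition state. For the barrier, the forecaster judged that the acetyl group would pull down the frontier orbitals of partner A. It reasoned that the filled orbital of the alkene and the empty orbital of partner A should interact across a gap of middling width. The barrier was expected to fall in the usual range for additions of this kind, and the quaternary centre growing at C3 was expected to push it up somewhat. For the lengths, the forecaster argued that C6 should be the more nucleophilic and more open end of the alkene. It reasoned that C1-C6 would therefore be the shorter of the two forming bonds at the saddle point, and that N9-C3 would stay longer at the doubly substituted carbon, where overlap was thought to be weaker. For the position, the forecaster pictured distances still beyond final bond lengths but carbons already bending out of plane, and it concluded that the transition state should be central.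

Now the calculation, beginning with geometry. The reacting atoms form a ring of five atoms at the saddle point, with the acetyl carbonyl group s-trans to the C1-N2 bond, and the vibrational analysis shows a single imaginary frequency of 462i cm-1. The carbon-carbon contact comes next: the optimised structure has a C1-C6 distance of 2.21 Å at the transition state, against a C1-C6 distance of 1.53 Å at the product end of the path. The blind forecast of 2.20 Å for C1-C6 at the transition state came out 0.01 Å too short, which counts as a hit. At the nitrogen end the same structure shows an N9-C3 distance of 2.22 Å, and the finished bond has an N9-C3 distance of 1.50 Å at the product end of the path. On this second length, the blind forecast of 2.50 Å for N9-C3 at the transition state came out 0.28 Å too long.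

The next question is how high the saddle point stands. A word on conventions: what follows is enthalpy at ωB97M-V/def2-TZVP on geometries from B3LYP-D3(BJ)/def2-SVP in the gas phase wherever nothing else is named, with each barrier counted from the separated molecules. Splitting the electronic climb into its parts, the 23.9 kcal/mol of electronic energy to distort partner A, the 8.6 kcal/mol of electronic energy to distort partner B and the electronic interaction energy of -17.1 kcal/mol between them add up to the barrier of 15.4 kcal/mol in electronic energy above the separated molecules at B3LYP-D3(BJ)/def2-SVP in the gas phase. Between the two partners, the electronic distortion energy of partner A at B3LYP-D3(BJ)/def2-SVP in the gas phase, 23.9 kcal/mol, is larger than that of partner B, 8.6 kcal/mol. The quantity that was asked for is the enthalpy, and here the calculation finds a barrier of 20.0 kcal/mol in enthalpy above the separated molecules at ωB97M-V/def2-TZVP//B3LYP-D3(BJ)/def2-SVP in the gas phase. The blind forecast of 23.0 kcal/mol for the barrier in enthalpy above the separated molecules at ωB97M-V/def2-TZVP//B3LYP-D3(BJ)/def2-SVP in the gas phase came out 3.0 kcal/mol too high. Beyond the saddle point the ring closure ends with a reaction energy of -32.8 kcal/mol in enthalpy between the separate, relaxed molecules of the two sides at ωB97M-V/def2-TZVP//B3LYP-D3(BJ)/def2-SVP in the gas phase.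

What remains is the place of the saddle point on the way. It is read from bond orders, and the charges are IAO charges and the bond orders are of Wiberg's kind, in the IAO basis, at B3LYP-D3(BJ)/def2-SVP. The two new contacts carry a C1-C6 bond order of 0.36 at the transition state and an N9-C3 bond order of 0.31. Bond by bond, C1-C6 has covered 36% of the way to its product bond order, and N9-C3 has covered 33% of the way to its product bond order. Over the pair, the two forming bonds have made 35% of their change in bond order on average. As to position, the blind forecast that the transition state would be central does not hold: the saddle point is early.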